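How do I think through this step from the drawing alone: `O=C(C(F)(F)F)/[CH:9]=[S+:4]/[O-:1].CC(C)(C)[C:8]#[CH:6]>>CC(C)(C)[C:8]1=[CH:6][O:1][S:4][C@H:9]1C(=O)C(F)(F)F`?

Start with the groups. C9 carries a hydrogen and a carbonyl group that bears a trifluoromethyl group, and it is double-bonded to S4. S4 holds a formal positive charge and is joined to O1, which holds a formal negative charge. Across from them, C8 carries a tert-butyl group, C6 carries a hydrogen, and a triple bond joins the two. Partner A is `O=C(/[CH:9]=[S+:4]/[O-:1])C(F)(F)F`, which bears O1, S4 and C9, and partner B is `[CH:6]#[C:8]C(C)(C)C`, which bears C6 and C8. As drawn, from left to right, this step is a 1,3-dipolar cycloaddition of a sulfine (a thiocarbonyl oxide) to an alkyne. This sulfine has two forms, and this step starts from the one with the larger group on carbon across from the oxygen; its barrier and reaction energy count from that form alone.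

Now the bonds. Two bonds form, C9-C8 and O1-C6, and they close a ring of five atoms: O1, S4, C9, C8 and C6. In the drawn product, C9-S4 is a single bond and C8-C6 a double bond.

So what should you ask? How does the path run, how long are the new bonds at the saddle point, and which partner gives electrons? Take the path: along the path the bonds change in one stage. The optimised saddle point has lengths of 2.41 Å for C9-C8 and 2.00 Å for O1-C6 at the transition state. For comparison, the ring in the product has C9-C8 measuring 1.53 Å at the product end of the path and O1-C6 measuring 1.35 Å.

Bond orders come next, and the charges are IAO charges and the bond orders are of Wiberg's kind, in the IAO basis, at B3LYP-D3(BJ)/def2-SVP. How far has each new bond come? C9-C8 has made 28% of its change in bond order at the transition state, and O1-C6 has made 34% of its change in bond order. Among the bonds already present, the same structure has C9-S4 with a bond order of 1.29, C8-C6 with a bond order of 2.44 and S4-O1 with a bond order of 1.17. Where does that place the saddle point between the two ends? The transition state is early.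

Which partner gives electrons? The gap from the HOMO of partner B to the LUMO of partner A at B3LYP-D3(BJ)/def2-SVP, 3.2 eV, is smaller than the gap from the HOMO of partner A to the LUMO of partner B at B3LYP-D3(BJ)/def2-SVP, 9.5 eV, and partner B has given up 0.12 e of charge at the transition state.

How high is the climb, then? Unless the sentence names something else, read every energy as electronic energy at ωB97M-V/def2-TZVP on geometries from B3LYP-D3(BJ)/def2-SVP in the gas phase and every barrier as measured from the complex of the two partners. The calculation gives a 29.3 kcal/mol barrier above the complex of the two partners, in electronic energy at ωB97M-V/def2-TZVP//B3LYP-D3(BJ)/def2-SVP in the gas phase. And where does the step end? Computed for the closed ring, next comes a reaction energy that comes to -46.4 kcal/mol between the minima at the two ends of the path, in electronic energy at ωB97M-V/def2-TZVP//B3LYP-D3(BJ)/def2-SVP in the gas phase.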